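`Clc1ccc([N:7]=[N+:6]=[N-:2])cc1.CS(=O)(=O)/[CH:9]=[CH:1]/C`

Two bonds have to be made here, N7-C1 and N2-C9, and we write them into the reaction on the board: `Clc1ccc([N:7]=[N+:6]=[N-:2])cc1.CS(=O)(=O)/[CH:9]=[CH:1]/C>>CS(=O)(=O)[C@H:9]1[N:2]=[N:6][N:7](c2ccc(Cl)cc2)[C@@H:1]1C`. N7 carries the chlorophenyl ring, C1 the methyl group and C9 the methylsulfonyl group. N2 and N7 are the two ends of the azide chain, with N6 between them. Each new bond joins one end of that chain to one alkene carbon, so a ring closes through N7, N6, N2, C9 and C1. On the way, C1-C9 drops to a single bond, and N7-N6 drops to a single bond as well. The step drawn here, read from left to right, is a 1,3-dipolar cycloaddition of an azide to an alkene.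

Now we put our questions up. How high is the saddle point? From where do we count it? What happens to the number when we keep the structures and change the method?

The level is ωB97M-V/def2-TZVP//B3LYP-D3(BJ)/def2-SVP in the gas phase, the energies are given in electronic energy and a barrier is counted from the separated molecules, unless something else is named. For our step the calculation finds a barrier that comes to 16.9 kcal/mol above the separated molecules, in electronic energy at ωB97M-V/def2-TZVP//B3LYP-D3(BJ)/def2-SVP in the gas phase. The two partners also form a complex, and that complex is the minimum at the reactant end of the path, a starting point of its own. We start there and arrive at a barrier that comes to 23.2 kcal/mol above the complex of the two partners, in electronic energy at ωB97M-V/def2-TZVP//B3LYP-D3(BJ)/def2-SVP in the gas phase. How far apart do the two zeros lie? Counted from the complex of the two partners the barrier in electronic energy at B3LYP-D3(BJ)/def2-SVP in the gas phase is 9.9 kcal/mol higher than counted from the separated molecules. Keep basis-set superposition in mind: with a double-zeta basis, partners that sit close use each other's basis functions, so the complex and the saddle point both come out a few kcal/mol too low relative to the separated molecules.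

Now we hold the structures still and change only the method. We write the four values in one row: one set of structures, the saddle point and the minima on both sides as optimised at B3LYP-D3(BJ)/def2-SVP, gives a barrier in electronic energy above the separated molecules in the gas phase of 9.8 kcal/mol at B3LYP-D3(BJ)/def2-SVP, 20.1 kcal/mol at M06-2X/def2-TZVP, 15.0 kcal/mol at PBE0-D3(BJ)/def2-TZVP and 16.9 kcal/mol at ωB97M-V/def2-TZVP. Next we draw arrows from the level of the geometries to two of the others. On one arrow, in electronic energy in the gas phase, the change from B3LYP-D3(BJ)/def2-SVP to M06-2X/def2-TZVP//B3LYP-D3(BJ)/def2-SVP raises the barrier, counted from the separated molecules, by 10.3 kcal/mol. On the other arrow, in electronic energy in the gas phase, the change from B3LYP-D3(BJ)/def2-SVP to PBE0-D3(BJ)/def2-TZVP//B3LYP-D3(BJ)/def2-SVP raises the barrier, counted from the separated molecules, by 5.2 kcal/mol.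

Where does the step lead? It ends at `C[C@@H:1]1[C@@H:9](S(C)(=O)=O)[N:2]=[N:6][N:7]1c1ccc(Cl)cc1`, with N2, N6 and N7 in the new ring beside C9 and C1. The step shows a -18.6 kcal/mol reaction energy between the minima at the two ends of the path, in electronic energy at B3LYP-D3(BJ)/def2-SVP in the gas phase. We write down a -22.6 kcal/mol reaction energy between the minima at the two ends of the path, in electronic energy at ωB97M-V/def2-TZVP//B3LYP-D3(BJ)/def2-SVP in the gas phase.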